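Look at what hangs on the reacting atoms in `CC(C)C[C:6]#[CH:5].C[B:4](Cl)[Cl:2]>>CC(C)C/[C:6](=[CH:5]/[Cl:2])[B:4](C)Cl`. On the alkyne, C5 is the chain end and bears a hydrogen, while C6 bears a methylene group that leads to a carbon with two methyl groups, an isobutyl group in all. On the other molecule, B4 bears a methyl group and two chlorines, one of them Cl2. The step drawn here, read from left to right, is a haloboration of an alkyne, boron and the halogen adding to one side over four centres. The left side holds two molecules: the alkyne `[CH:5]#[C:6]CC(C)C` and the boron dichloride `C[B:4](Cl)[Cl:2]`. The right side holds one molecule, `C[B:4](Cl)/[C:6](=[CH:5]\[Cl:2])CC(C)C`, an alkene with boron on one carbon and chlorine on the other. Two bonds are new on the product side: C6-B4 and C5-Cl2. One bond is gone: B4-Cl2. Cl2 passes from B4 to C5. C6-C5 is a triple bond on the left and a double bond on the right. In the product, C6 bears B4 and the isobutyl group, and C5 bears Cl2 and its hydrogen. B4 has three neighbours on both sides, with C6 in the place of Cl2. As drawn, B4 and Cl2 stand on the same side of the double bond, and the isobutyl group stands across from Cl2. One set of geometries, optimised at B3LYP-D3(BJ)/def2-SVP, serves both levels; all energies are electronic energies in the gas phase; reaction energies are differences between the separate, relaxed molecules of the two sides. From B3LYP-D3(BJ)/def2-SVP to B3LYP-D3(BJ)/def2-TZVP this step's reaction energy goes from -16.8 kcal/mol to -13.8 kcal/mol: a shift of +3.0 kcal/mol. For this class (62 counted steps), the median shift is +3.1 kcal/mol, with eight of ten between +2.4 kcal/mol and +4.0 kcal/mol; this step, one of those counted, lies inside that span. For a further step in this class, add 3.1 kcal/mol to its reaction energy at B3LYP-D3(BJ)/def2-SVP to estimate the one at B3LYP-D3(BJ)/def2-TZVP; the margin is 0.9 kcal/mol, as far as that span reaches from the median; the margin tells how well the one level can stand in for the other in this class, not how accurate either is. Applied to this step, the rule turns -16.8 kcal/mol into -13.7 kcal/mol (plus 3.1 kcal/mol), against -13.8 kcal/mol at B3LYP-D3(BJ)/def2-TZVP, 0.1 kcal/mol away, inside the margin.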